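How much does the barrier of this step depend on the level of theory: `C/[CH:4]=[CH:10]/CO.Clc1ccc([C:2](=[O:3])[O:6][OH:5])cc1>>C[C@@H:4]1[C@@H:10](CO)[O:5]1.Clc1ccc([C:2]([OH:3])=[O:6])cc1`?

Let us begin with the bonds, reading across the arrow. C4-O5 forms, C10-O5 forms and H5-O3 forms. O5-H5 breaks and O5-O6 breaks. C4-C10 drops to a single bond. C2-O3 drops to a single bond, and O6-C2 rises to a double bond. So O5 passes from the peracid to the alkene carbons C4 and C10, while H5 moves from O5 to O3 on the same molecule. The chlorinated ring and the hydroxymethyl group stay as drawn on both sides.

As drawn, from left to right, this step is an epoxidation of an alkene by a peracid (the Prilezhaev reaction).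

The saddle point and the minima on both sides were optimised at B3LYP-D3(BJ)/def2-SVP. Every other level named below is a single point on those same geometries. So two questions are open. How high is this saddle point above the separated molecules at each level? And what does each change of level do to that height, with the structures left exactly as they are?

We need one convention for the energies. Barriers are counted from the separated molecules; unless something else is named they are given in electronic energy, in the gas phase, at B3LYP-D3(BJ)/def2-SVP.

Take the shifts before the barriers, beginning with the dispersion term. At B3LYP-D3(BJ)/def2-SVP, in electronic energy, the D3(BJ) dispersion term lowers the barrier, counted from the separated molecules, by 4.7 kcal/mol.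

Next come the other two levels, one after the other. Set against B3LYP-D3(BJ)/def2-SVP, ωB97M-V/def2-TZVP//B3LYP-D3(BJ)/def2-SVP raises the barrier, counted from the separated molecules, by 12.0 kcal/mol, both in electronic energy in the gas phase. For the second of them, set against B3LYP-D3(BJ)/def2-SVP, ωB97X-D/def2-TZVP//B3LYP-D3(BJ)/def2-SVP raises the barrier, counted from the separated molecules, by 12.3 kcal/mol, both in electronic energy in the gas phase.

What are the barriers themselves? Keep the same order of levels in mind as you read them. With the saddle point and the minima on both sides kept as optimised at B3LYP-D3(BJ)/def2-SVP, the barrier in electronic energy above the separated molecules in the gas phase comes to 5.7 kcal/mol at B3LYP-D3(BJ)/def2-SVP, 10.4 kcal/mol at B3LYP/def2-SVP, 17.7 kcal/mol at ωB97M-V/def2-TZVP and 18.0 kcal/mol at ωB97X-D/def2-TZVP.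

That leaves the other end of the path, the products `C[C@H]1O[C@@H]1CO` and `O=C(O)c1ccc(Cl)cc1`, taken apart from each other. How much energy separates them from the reactants at these same levels? Here the calculation gives a reaction energy of -53.5 kcal/mol in electronic energy between the separate, relaxed molecules of the two sides at B3LYP-D3(BJ)/def2-SVP in the gas phase. Beside it stands a reaction energy of -53.5 kcal/mol in electronic energy between the separate, relaxed molecules of the two sides at B3LYP/def2-SVP//B3LYP-D3(BJ)/def2-SVP in the gas phase. Next comes a reaction energy of -55.0 kcal/mol in electronic energy between the separate, relaxed molecules of the two sides at ωB97M-V/def2-TZVP//B3LYP-D3(BJ)/def2-SVP in the gas phase. And the last of the levels brings a reaction energy of -55.6 kcal/mol in electronic energy between the separate, relaxed molecules of the two sides at ωB97X-D/def2-TZVP//B3LYP-D3(BJ)/def2-SVP in the gas phase.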